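In `N[CH:3]1[C:6](=O)[O:7][C:2]1=O>>N[CH:3]=[C:6]=O.O=[C:2]=[O:7]`, C3-C2 and C6-O7 have to break and C3-C6 and C2-O7 have to become double bonds: what barrier does this step have in each of two kinds of calculation, does it go with its class, and what is to be allowed for on a next step of that class? The class of this step gathers steps that start from one molecule, drawn from two public data sets and recomputed alike, in each of which, as here, a carbon-carbon bond breaks, a carbon-oxygen bond breaks, a carbon-carbon single bond becomes a double bond and a carbon-oxygen single bond becomes a double bond. Membership goes by the changing bonds and by which of them share an atom, not by what else the molecule bears; the largest member has 9 non-hydrogen atoms. The reactant is one neutral molecule holding a four-membered ring that runs from C3 to C6, from C6 to O7, from O7 to C2 and from C2 back to C3. C3 is the only ring atom with a hydrogen, and it also bears an amino group. C6 and C2 are carbonyl carbons, each with an oxygen doubly bonded outside the ring, and O7 links them as the ring oxygen of a cyclic anhydride. The two bonds that break share no atom, and the ring opens into two molecules. At the saddle point the reacting atoms form a ring of four atoms. The new molecules are the aminoketene `N[CH:3]=[C:6]=O`, in which C3 bears the amino group and one hydrogen and is doubly bonded to C6, and carbon dioxide `O=[C:2]=[O:7]`, in which C2 is doubly bonded to O7 and to its carbonyl oxygen. The geometries come from B3LYP-D3(BJ)/def2-SVP; the barriers, electronic energies in the gas phase, count from the minimum at the reactant end of the path. This step's barrier is 32.1 kcal/mol at M06-2X/def2-TZVP and 32.4 kcal/mol at ωB97M-V/def2-TZVP: it moves by +0.3 kcal/mol. That move has a median of -0.9 kcal/mol in its class (99 steps computed alike) and runs from -1.5 kcal/mol to +0.7 kcal/mol in eight of ten: this step lies inside that span. The class moves by -0.9 kcal/mol in the median, by less than its allowance; on a single step the median may help or not; for a next step of this class computed alike, add the class's median to its barrier at M06-2X/def2-TZVP and allow 1.6 kcal/mol either way for the barrier at ωB97M-V/def2-TZVP: eight of ten or more of the counted steps lay inside. 0.3 kcal/mol is this step's miss with nothing added, 1.2 kcal/mol its miss with the median added (32.1 kcal/mol gives 31.2 kcal/mol, against 32.4 kcal/mol at ωB97M-V/def2-TZVP); the second is within the allowance; on this step the median added makes the miss larger, not smaller. The 99 steps counted include this step.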